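`O=c1o[cH:9][cH:4][cH:1][cH:6]1.Br[CH:7]=[CH2:2]>>O=C1O[C@@H:9]2[CH:4]=[CH:1][C@H:6]1[C@@H:7](Br)[CH2:2]2`

`O=c1o[cH:9][cH:4][cH:1][cH:6]1.Cc1ccc([CH:7]=[CH2:2])cc1>>Cc1ccc([C@H:7]2[C@@H:6]3C(=O)O[C@@H:9]([CH:4]=[CH:1]3)[CH2:2]2)cc1`

Each of the two reactions drawn here, read from left to right, is a Diels-Alder reaction of a 2-pyrone with an alkene.

The two drawings differ at one atom: C7 carries a bromine atom in the bromo member and a 4-methylphenyl group in the 4-methylphenyl member. That group is a benzene ring with a methyl group opposite its point of attachment. The other partner is the same molecule in both members, a pyrone: a six-membered ring of five carbons and one oxygen, with a carbonyl group beside the ring oxygen. Its diene runs along C6, C1, C4 and C9; C9 is bonded to the ring oxygen and C6 to the carbonyl carbon. The alkene partner reacts through C7 and C2, and C2 is a methylene end. In both members C6-C7 forms and C9-C2 forms, and no bond breaks. C7-C2 drops to a single bond, C6-C1 and C4-C9 each drop to a single bond, and C1-C4 rises to a double bond. The changed group sits on C7, an atom that gains a bond, and it stays on that atom in the product. Each product is a bicyclic lactone in which three bridges of two atoms span two bridgehead carbons. C6 and C9 are the bridgeheads; the bridges are the double bond C1-C4, the saturated C7-C2, and the ester link of carbonyl carbon and ring oxygen.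

Electronic energy and the gas phase apply to every barrier here; no lower barrier is named where the two lie within 1.0 kcal/mol; the energies at both levels rest on the geometries optimised at B3LYP-D3(BJ)/def2-SVP; the two barriers have the same kind of zero: the separated molecules.

At B3LYP/def2-SVP the calculation gives 26.8 kcal/mol for the bromo member and 24.3 kcal/mol for the 4-methylphenyl member; the gap is 2.5 kcal/mol, and the lower barrier is the 4-methylphenyl member's.

At B3LYP-D3(BJ)/def2-SVP the barrier is 17.2 kcal/mol for the bromo member and 13.3 kcal/mol for the 4-methylphenyl member; the 4-methylphenyl member's is the lower by 3.9 kcal/mol.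

With the change of level the bromo member's barrier moves by -9.6 kcal/mol and the 4-methylphenyl member's by -11.0 kcal/mol; the gap, the 4-methylphenyl member's barrier less the bromo member's, goes from -2.5 kcal/mol to -3.9 kcal/mol: a move of 1.4 kcal/mol.

For the 178 pairs counted in this class, which 125 reactions make up, by size, the median move is 11.0 kcal/mol for a barrier and 0.8 kcal/mol for a gap, and eight gaps of ten move by 1.4 kcal/mol or less; the order that is called at B3LYP/def2-SVP, in 122 pairs, stands at B3LYP-D3(BJ)/def2-SVP in 107, is turned round in 1 and is too close to call in 14; this pair is among those counted.

When a further pair of the class is taken up, carry the gap over from B3LYP/def2-SVP to B3LYP-D3(BJ)/def2-SVP unchanged and allow 1.4 kcal/mol, which covers eight cases of ten; the barriers themselves move at least twice as far: 11.0 kcal/mol in the median against 0.8 kcal/mol; what is counted is what the change of level does to a pair's gap, not the error of either level.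

For this pair the gap's move is 1.4 kcal/mol: within the 1.4 kcal/mol that covers eight cases of ten; the 4-methylphenyl member has the lower barrier at B3LYP/def2-SVP and at B3LYP-D3(BJ)/def2-SVP alike: the order holds.

How often such an estimate holds was counted on some computed cases of the class; for further cases it may hold less often.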